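A: Start with the groups around the reacting atoms in `C1COC(/[N:7]=[CH:8]/[CH:2]=[CH:6]\[O:5][SiH3:3])O1>>C1COC([N:7]([SiH3:3])/[CH:8]=[CH:2]\[CH:6]=[O:5])O1`. On the left, the silyl group with Si3 sits on O5, and O5 is joined to C6, one end of the C2-C6 double bond. C2 is joined to C8, and C8 carries the double bond to N7. N7 also bears a ring carbon flanked by two ring oxygens. That ring has five atoms, and it stays untouched from left to right.

B: And on the right?

A: Si3 stands on N7, and O5 is the oxygen of a carbonyl group at C6. The N7-Si3 bond forms and the O5-Si3 bond breaks. C6-O5 rises to a double bond, and so does C8-C2. N7-C8 drops to a single bond, and so does C2-C6. The step drawn here, read from left to right, is a 1,5-shift of a silyl group from oxygen to nitrogen.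

B: How high is the climb to the saddle point, and from where is it counted? Does the figure move when the level changes on the same geometries? What does a continuum medium do to it?

A: We need a convention for the numbers: the level is ωB97M-V/def2-TZVP//B3LYP-D3(BJ)/def2-SVP in the gas phase and the energies are given in electronic energy, unless something else is named; a barrier is counted from the reactant at its lowest located minimum. For this step, the calculation finds a barrier of 18.8 kcal/mol in electronic energy above the reactant at its lowest located minimum at ωB97M-V/def2-TZVP//B3LYP-D3(BJ)/def2-SVP in the gas phase.

B: One molecule goes in here. What about the minimum at the start of the path?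

A: That starting point gives a barrier of 18.8 kcal/mol in electronic energy above the minimum at the reactant end of the path at ωB97M-V/def2-TZVP//B3LYP-D3(BJ)/def2-SVP in the gas phase.

B: What do the other levels give on the same geometries?

A: The barrier in electronic energy above the reactant at its lowest located minimum in the gas phase, always with the saddle point and the minima on both sides as optimised at B3LYP-D3(BJ)/def2-SVP, comes to 18.7 kcal/mol at B3LYP-D3(BJ)/def2-SVP, 18.3 kcal/mol at B3LYP-D3(BJ)/6-31G(d), 18.8 kcal/mol at B3LYP-D3(BJ)/def2-TZVP, 20.0 kcal/mol at ωB97X-D/6-311+G(d,p) and 18.8 kcal/mol at ωB97M-V/def2-TZVP.

B: Take them one at a time against the level of the geometries.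

A: Set against B3LYP-D3(BJ)/def2-SVP, B3LYP-D3(BJ)/6-31G(d)//B3LYP-D3(BJ)/def2-SVP moves the barrier, counted from the reactant at its lowest located minimum, by 0.4 kcal/mol, which counts as about the same, both in electronic energy in the gas phase. Next, set against B3LYP-D3(BJ)/def2-SVP, B3LYP-D3(BJ)/def2-TZVP//B3LYP-D3(BJ)/def2-SVP moves the barrier, counted from the reactant at its lowest located minimum, by 0.1 kcal/mol, which counts as about the same, both in electronic energy in the gas phase. The remaining comparison is this one: set against B3LYP-D3(BJ)/def2-SVP, ωB97X-D/6-311+G(d,p)//B3LYP-D3(BJ)/def2-SVP raises the barrier, counted from the reactant at its lowest located minimum, by 1.3 kcal/mol, both in electronic energy in the gas phase.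

B: Now the medium. What do the continuum models do to the same saddle point?

A: One solvent comes in two models. Going from the gas phase to a conductor-like polarizable continuum model of toluene at B3LYP-D3(BJ)/def2-SVP, in electronic energy, lowers the barrier, counted from the reactant at its lowest located minimum, by 1.8 kcal/mol. With the second model, going from the gas phase to the SMD (solvation model based on density) continuum model of toluene at B3LYP-D3(BJ)/def2-SVP, in electronic energy, lowers the barrier, counted from the reactant at its lowest located minimum, by 1.7 kcal/mol.

B: And the other solvent?

A: Again there are two models. Going from the gas phase to a conductor-like polarizable continuum model of acetonitrile at B3LYP-D3(BJ)/def2-SVP, in electronic energy, lowers the barrier, counted from the reactant at its lowest located minimum, by 3.3 kcal/mol. With the second model, going from the gas phase to the SMD (solvation model based on density) continuum model of acetonitrile at B3LYP-D3(BJ)/def2-SVP, in electronic energy, lowers the barrier, counted from the reactant at its lowest located minimum, by 3.9 kcal/mol.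

B: Where does the step lead?

A: The path ends with a -0.8 kcal/mol reaction energy in electronic energy between the minima at the two ends of the path at B3LYP-D3(BJ)/def2-SVP in the gas phase. It also ends with a 0.1 kcal/mol reaction energy in electronic energy between the minima at the two ends of the path at ωB97M-V/def2-TZVP//B3LYP-D3(BJ)/def2-SVP in the gas phase.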